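A: In `CC(C)(C)[B@H-:5](C)[N+:6](C)=[CH2:4]>>CC(C)(C)[B:5](C)[N:6](C)[CH3:4]`, H5-C4 has to form and B5-H5 has to break. The step drawn here, read from left to right, is a hydride shift from boron to carbon in the Lewis adduct of a borane and an imine. The step starts from the Lewis adduct of the borane and the imine, and the B-N bond stays; the saddle point and the path are computed here for that adduct alone, in the gas phase.

B: What else differs between the two drawings?

A: C4-N6 drops to a single bond. On the left boron carries a negative formal charge and nitrogen a positive one; on the right both atoms are neutral.

B: Which groups sit on the reacting atoms?

A: B5 carries a tert-butyl group and a methyl group besides H5, and N6 carries a methyl group. C4 is a methylene end on the left and a second methyl group on N6 on the right. B5 goes from four bonded neighbours to three. H5 has to travel from B5 to C4, and those two atoms are joined through N6. Bond orders are Wiberg bond orders in the IAO basis and charges are IAO charges, at B3LYP-D3(BJ)/def2-SVP.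

B: Then the open questions. Is there an intermediate between the two structures, or does H5 pass straight across? How close has H5 come to C4 at the saddle point, and how much of B5-H5 remains?

A: The path runs in one stage. The saddle point shows lengths of 1.93 Å for H5-C4 and 1.27 Å for B5-H5 at the transition state. The ends of the path have B5-H5 measuring 1.23 Å at the reactant end of the path and H5-C4 measuring 1.09 Å at the product end of the path.

B: And in bond orders?

A: The optimised structure has an H5-C4 bond order of 0.11 at the transition state and a B5-H5 bond order of 0.77. H5-C4 stands at 11% of its change in bond order, and B5-H5 stands at 18% of its change in bond order. The two forming and breaking bonds have made 15% of their change in bond order on average, and the transition state is early.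

B: What about the two bonds at N6?

A: Those stand at a C4-N6 bond order of 1.53 at the transition state and a B5-N6 bond order of 0.59.

B: The name of the step speaks of a hydride. Does H5 travel with a negative charge at the saddle point, and what does C4 carry by then?

A: H5 shows a charge of -0.06 e on H5 at the reactant end of the path and a charge of 0.00 e on H5 at the transition state. C4 shows a charge of -0.07 e on C4 at the reactant end of the path and a charge of 0.01 e on C4 at the transition state.

B: With the geometry settled, the energy comes next. How high is the barrier?

A: What follows is electronic energy at ωB97M-V/def2-TZVP on geometries from B3LYP-D3(BJ)/def2-SVP in the gas phase, with each barrier counted from the reactant at its lowest located minimum, wherever nothing else is named. The barrier in electronic energy above the reactant at its lowest located minimum in the gas phase, always with the saddle point and the minima on both sides as optimised at B3LYP-D3(BJ)/def2-SVP, comes to 27.4 kcal/mol at B3LYP-D3(BJ)/def2-SVP, 27.8 kcal/mol at B3LYP-D3(BJ)/def2-TZVP, 25.8 kcal/mol at PBE0-D3(BJ)/def2-SVP, 27.5 kcal/mol at ωB97X-D/6-311+G(d,p) and 26.8 kcal/mol at ωB97M-V/def2-TZVP.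

B: Does a continuum around the molecule alter that?

A: At B3LYP-D3(BJ)/def2-SVP, in electronic energy, the SMD (solvation model based on density) continuum model of acetonitrile in place of the gas phase raises the barrier, counted from the reactant at its lowest located minimum, by 3.3 kcal/mol. At B3LYP-D3(BJ)/def2-SVP, in electronic energy, the SMD (solvation model based on density) continuum model of toluene in place of the gas phase raises the barrier, counted from the reactant at its lowest located minimum, by 1.5 kcal/mol.

B: Where does the step end?

A: The step closes with a -29.2 kcal/mol reaction energy at ωB97M-V/def2-TZVP//B3LYP-D3(BJ)/def2-SVP in the gas phase, in electronic energy, between the reactant and the product, each at its lowest located minimum.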